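Which bonds have to be made and which broken to turn the two molecules on the left of `[CH:3]#[N+:5][CH2-:6].C[C:9]#[C:4]c1ccccc1Cl>>C[C:9]1=[C:4](c2ccccc2Cl)[CH2:6][N:5]=[CH:3]1` into the one on the right?

The step drawn here, read from left to right, is a 1,3-dipolar cycloaddition of a nitrile ylide to an alkyne.

Two bonds have to be made: C3-C9, between the ylide carbon that bears one hydrogen and the alkyne carbon that bears the methyl group, and C6-C4, between the methylene end of the ylide and the alkyne carbon that bears the aryl ring. No pair of atoms bonded on the left comes apart on the right. The nitrile ylide is a chain of three heavy atoms: C3 has a triple bond to N5, N5 bears a formal positive charge and a single bond to C6, and C6 bears a formal negative charge. The alkyne has C9 and C4 as its triple-bonded carbons, and the aryl ring on C4 is a phenyl ring with a chlorine atom on the ring carbon next to the point of attachment. C9-C4 drops to a double bond, and the carbon-nitrogen triple bond of the ylide becomes a double bond between N5 and C3. The product is one neutral molecule with a five-membered ring made of C3, C9, C4, C6 and N5.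

Both levels are run on one set of geometries, from B3LYP-D3(BJ)/def2-SVP; reaction energies are differences between the separate, relaxed molecules of the two sides; electronic energies in the gas phase are used throughout.

The reaction energy of this step is -89.3 kcal/mol at B3LYP-D3(BJ)/def2-SVP, -93.1 kcal/mol at ωB97M-V/def2-TZVP, a shift of -3.8 kcal/mol.

In this class, with 296 steps counted, shifts run from -4.5 kcal/mol to -2.2 kcal/mol in eight cases of ten, with a median of -2.9 kcal/mol; among those counted, this step lies inside that span.

With a further step of this class in hand, take 2.9 kcal/mol off the value at B3LYP-D3(BJ)/def2-SVP, and the result estimates its reaction energy at ωB97M-V/def2-TZVP, usually to within 1.6 kcal/mol (how far the span above reaches from its median); such a margin covers the move from one level to the other and says nothing of the error left at the second.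

This step by the rule: -89.3 kcal/mol less 2.9 kcal/mol comes to -92.2 kcal/mol, against -93.1 kcal/mol at ωB97M-V/def2-TZVP, 0.9 kcal/mol away, inside the margin.

How often such an estimate holds was counted on some computed cases of the class; for further cases it may hold less often.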